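Bonds to make and break, read off `CC(=O)[N-:2]/[N+:3](C)=[N:8]/C.C1CC1[CH:5]=[CH2:7]>>CC(=O)[N:2]1[N:3](C)[N:8](C)[C@@H:5](C2CC2)[CH2:7]1`: N8-C5 forms, N2-C7 forms, N8-N3 drops to a single bond, and C5-C7 drops to a single bond. No bond goes away entirely.

Left partner: `C/[N:8]=[N+:3](\C)[N-:2]C(C)=O`, a chain of three nitrogens, N2, N3 and N8, with N3 in the middle. Formal minus on N2, formal plus on N3, and no formal charge on N8. Right partner: `[CH2:7]=[CH:5]C1CC1`, where C5 and C7 are the two alkene carbons. The product is `CC(=O)[N:2]1[CH2:7][C@H:5](C2CC2)[N:8](C)[N:3]1C`, a saturated five-membered ring with three nitrogens in a row and two carbons. Going round it, the atoms are N2, N3, N8, C5, C7, and then back to N2.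

As drawn, from left to right, this step is a 1,3-dipolar cycloaddition of an azimine to an alkene.

Now the step atom by atom, for when I come back to this. N2 carries the acetyl group, attached through its carbonyl carbon, and keeps it in the product. N3 carries a methyl group and gains no new partner; it stands in the middle of the nitrogen chain on both sides of the arrow. N8 carries the other methyl group. The two ends of the chain therefore carry unlike groups, acetyl at N2 and methyl at N8.

On the alkene, C5 carries one hydrogen and the cyclopropyl group, whose ring stays closed in the product. C7 is a methylene end, with two hydrogens and no other group. The pairing as drawn joins the methyl-bearing N8 to the substituted C5, and the acetyl-bearing N2 to the methylene end C7.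

The product carries no formal charges. Each ring nitrogen has one substituent: acetyl on N2, methyl on N3, methyl on N8. C5 comes out as a stereocentre holding hydrogen, the cyclopropyl group, N8 and C7, and the drawing fixes one configuration. The transition state of this step has the endo shape.

Question to carry forward: how far have N8-C5 and N2-C7 come at the saddle point, and where does that place this step among others of its class?

How far a bond has come means the share that it has made of its change in Wiberg bond order between the path's two ends; energies are electronic, at B3LYP-D3(BJ)/def2-SVP, in the gas phase, counted from the complex of the two partners. The step has a barrier of 16.7 kcal/mol and a reaction energy of -26.9 kcal/mol. The saddle point in numbers: N8-C5 2.19 Å (bond order 0.37) and N2-C7 2.06 Å (bond order 0.40). The 45 steps of its class, computed alike, have a median of 39% for how far the two forming bonds have come at the saddle point, and eight of ten lie between 35% and 41%; here it is 39% on the mean: this step lies inside that span. Cut in two at their median reaction energy, -26.9 kcal/mol, these steps part so: the more downhill half has its saddle points at a median of 38%, the other half at 40%: in this class the bonds have come less far at the saddle points of the more downhill steps; this step is of the more downhill half. Its class beside two others computed alike, in the order of their median reaction energies; each gives that median and the median of how far the bonds have come at the saddle points: a 1,3-dipolar cycloaddition of a nitrile oxide to an alkene, 1,461 steps: -34.6 kcal/mol, 26%; this step's class, 45 steps: -26.9 kcal/mol, 39%; a loss of dihydrogen from a five-membered ring (a 1,4-elimination across the ring), 128 steps: +10.1 kcal/mol, 47%. On a next step of this step's class allow for 4 points to either side of the class's median: eight of ten or more of its steps lie within that; less far the more downhill that next step is. At the more reliable ωB97M-V/def2-TZVP the median reaction energy for the 1,3-dipolar cycloaddition of a nitrile oxide to an alkene would be about -45 kcal/mol in place of -34.6 kcal/mol.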